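A: Start with the drawing, `[H]/[N:8]=[C:2]([CH:6]=O)\[C:5](O)=[CH:3]/N`. C2 is an imine carbon, doubly bonded to N8, and it carries the formyl carbon C6. Next to it stands C5 with a hydroxyl group, and C5 is doubly bonded to C3, which bears an amino group and one hydrogen.

B: And on the other side?

A: The product is `N[CH:3]([CH:6]=O)[C:5](O)=[C:2]=[NH:8]`. The formyl group now stands on C3, beside the amino group. C6-C3 forms and C2-C6 breaks. C5-C3 drops to a single bond, and C5-C2 rises to a double bond, so C2 ends up doubly bonded on both sides. At the saddle point the reacting atoms form a ring of four atoms.

B: What would one say from the structures alone?

A: A forecaster who saw only the structures mistook C3 for the nucleophilic end of an enamine, which here is C5, and reasoned that the hydroxyl group on C5 adds to this, though in donating toward C3 the hydroxyl in fact opposes the amino group. It thought of C6 as electrophilic. C3 should then swing toward C6 while the old bond to C2 is still largely intact, so the forming bond was expected to change before the breaking one. The forecaster argued that the cumulated product and the tight bridged arrangement should push the transition state past the midpoint. It pictured a single passage over one saddle, and it expected no intermediate. The forecaster judged such shifts costly, but on the same mistaken premise it expected the enamine end to help and to keep the barrier down.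

B: Then walk the path. What are the conventions?

A: For the energies, what follows is electronic energy at B3LYP-D3(BJ)/def2-SVP in the gas phase wherever nothing else is named, with each barrier counted from the minimum at the reactant end of the path. On the bonds, the bond orders are of Wiberg's kind, in the IAO basis and the charges are IAO charges.

B: Where does C6 stand between its two partners on the way up?

A: Looking at the formyl carbon there, at 26% of the stretch of the path in which the bonds change the electronic energy at B3LYP-D3(BJ)/def2-SVP in the gas phase is 32.7 kcal/mol above the minimum at the reactant end of the path, with C6-C3 at 2.44 Å (bond order 0.08), C2-C6 at 1.51 Å (0.93).

B: How high is the top?

A: The path's own summit amounts to a 76.2 kcal/mol barrier in electronic energy above the minimum at the reactant end of the path at B3LYP-D3(BJ)/def2-SVP in the gas phase. A single-point energy on the same geometries yields a 73.2 kcal/mol barrier in electronic energy above the minimum at the reactant end of the path at ωB97M-V/def2-TZVP//B3LYP-D3(BJ)/def2-SVP in the gas phase.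

B: And against what was foreseen?

A: On the height, the blind forecast of 37.0 kcal/mol for the barrier in electronic energy above the minimum at the reactant end of the path at B3LYP-D3(BJ)/def2-SVP in the gas phase came out 39.2 kcal/mol too low.

B: Where on the path is that summit?

A: In the calculation, the transition state comes at 66% of the stretch of the path in which the bonds change. The blind forecast that the transition state would be late does not hold: judged by how far the bond changes have come, the transition state is central.

B: Which of the two bonds to C6 moves before the other?

A: Concerning the sequence, the forecast that C6-C3 would change before C2-C6 along the path stays open: the calculation does not settle it.

B: Is there any stop between the two ends?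

A: As to the shape of the path, the forecast that the path would run in one stage holds: the path runs in one stage.

B: Then show me the formyl carbon at the product end.

A: With C6 now on the C3 side, at 98% of the stretch of the path in which the bonds change the electronic energy at B3LYP-D3(BJ)/def2-SVP in the gas phase is 45.7 kcal/mol above the minimum at the reactant end of the path, with C6-C3 at 1.54 Å (bond order 0.92), C2-C6 at 2.29 Å (0.09).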